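`O=[C:8]1[CH2:4][C:2](c2ncco2)=[CH:5][CH2:6][O:9]1`

Two bonds have to break in this step, C4-C8 and C6-O9, and no bond between a new pair of atoms has to form. The reactant `O=[C:8]1[CH2:4][C:2](c2ncco2)=[CH:5][CH2:6][O:9]1` is a six-membered ring of C8, C4, C2, C5, C6 and O9, with an oxazole ring on C2. Once those two bonds are gone, C8 leaves with O9 and its carbonyl oxygen as carbon dioxide, `O=[C:8]=[O:9]`, and C4, C2, C5 and C6 remain as the chain of the diene `[CH2:6]=[CH:5][C:2](=[CH2:4])c1ncco1`. O9-C8 rises to a double bond, as do C4-C2 and C5-C6, while C2-C5 drops to a single bond.

The saddle point of this change and the minima on both sides were optimised at B3LYP-D3(BJ)/def2-SVP in the gas phase. Each further level named here is a single point on those geometries. How high is the barrier at the geometry's own level, and how far does the number differ from one level to the next? Energies are given in electronic energy at B3LYP-D3(BJ)/def2-SVP in the gas phase, unless something else is named, and a barrier is counted from the reactant at its lowest located minimum.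

For the first of the single points, going from B3LYP-D3(BJ)/def2-SVP to B3LYP/def2-SVP//B3LYP-D3(BJ)/def2-SVP, in electronic energy in the gas phase, moves the barrier, counted from the reactant at its lowest located minimum, by 0.9 kcal/mol, which counts as about the same. The second brings another functional and another basis set, and there going from B3LYP-D3(BJ)/def2-SVP to PBE0-D3(BJ)/def2-TZVP//B3LYP-D3(BJ)/def2-SVP, in electronic energy in the gas phase, raises the barrier, counted from the reactant at its lowest located minimum, by 3.0 kcal/mol. The third keeps that basis set under a further functional name, and with it going from B3LYP-D3(BJ)/def2-SVP to ωB97M-V/def2-TZVP//B3LYP-D3(BJ)/def2-SVP, in electronic energy in the gas phase, raises the barrier, counted from the reactant at its lowest located minimum, by 6.5 kcal/mol. The fourth brings a third basis set, and for this case going from B3LYP-D3(BJ)/def2-SVP to ωB97X-D/6-311+G(d,p)//B3LYP-D3(BJ)/def2-SVP, in electronic energy in the gas phase, raises the barrier, counted from the reactant at its lowest located minimum, by 4.0 kcal/mol.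

What, then, are the barriers themselves? In the calculation, taken in the same order of levels, the barrier in electronic energy above the reactant at its lowest located minimum in the gas phase, always with the saddle point and the minima on both sides as optimised at B3LYP-D3(BJ)/def2-SVP, comes to 39.4 kcal/mol at B3LYP-D3(BJ)/def2-SVP, 40.3 kcal/mol at B3LYP/def2-SVP, 42.4 kcal/mol at PBE0-D3(BJ)/def2-TZVP, 45.9 kcal/mol at ωB97M-V/def2-TZVP and 43.4 kcal/mol at ωB97X-D/6-311+G(d,p).

What of the energy between the two sides of the step? The calculation assigns it a 4.7 kcal/mol reaction energy in electronic energy between the separate, relaxed molecules of the two sides at B3LYP-D3(BJ)/def2-SVP in the gas phase. The first single point yields a 1.0 kcal/mol reaction energy in electronic energy between the separate, relaxed molecules of the two sides at B3LYP/def2-SVP//B3LYP-D3(BJ)/def2-SVP in the gas phase. The second yields a 7.7 kcal/mol reaction energy in electronic energy between the separate, relaxed molecules of the two sides at PBE0-D3(BJ)/def2-TZVP//B3LYP-D3(BJ)/def2-SVP in the gas phase. The third brings a 4.3 kcal/mol reaction energy in electronic energy between the separate, relaxed molecules of the two sides at ωB97M-V/def2-TZVP//B3LYP-D3(BJ)/def2-SVP in the gas phase. The fourth brings a 3.2 kcal/mol reaction energy in electronic energy between the separate, relaxed molecules of the two sides at ωB97X-D/6-311+G(d,p)//B3LYP-D3(BJ)/def2-SVP in the gas phase.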